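`COc1ccccc1[C@H:1]([C:3]#[CH:9])[O:8][CH:5]=[CH2:4]`

Look first at what hangs on the carbons that take part. Four things meet at C1: one hydrogen, a benzene ring, the alkyne carbon C3 and the ether oxygen O8. The benzene ring carries a methoxy group on the ring carbon next to the one bonded to C1, and that methoxy group is its one substituent. C1 is a stereocentre, drawn with a definite configuration. C3 and C9 make up a terminal alkyne: C9 carries one hydrogen and C3 carries none. O8 links C1 to a vinyl group, in which C5 carries one hydrogen and C4 carries two. Apart from the methoxy-bearing ring on C1, hydrogen is the only thing attached to these reacting carbons.

With the labels in place, the step is `COc1ccccc1[C@H:1]([C:3]#[CH:9])[O:8][CH:5]=[CH2:4]>>COc1ccccc1[CH:1]=[C:3]=[CH:9][CH2:4][CH:5]=[O:8]`.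

The step drawn here, read from left to right, is a propargyl Claisen-type [3,3]-sigmatropic rearrangement to an allene.

Walk along the chain in the reactant: C4, C5, O8, C1, C3, C9. The two ends of that chain, C4 and C9, are not bonded to each other in the reactant. In this step C4-C9 forms, a new carbon-carbon bond between the vinyl end and the alkyne end. O8-C1 breaks, which cuts the ether oxygen from the carbon that bears the benzene ring. So one bond forms and one breaks, and the atoms between them reshuffle their multiple bonds. C5-O8 rises to a double bond, and C5, still with its hydrogen, is now an aldehyde carbon. C4-C5 drops to a single bond, and C4 becomes a methylene group standing between C5 and C9. C1-C3 rises to a double bond. C3-C9, a triple bond in the reactant, is drawn as a double bond in the product.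

The product is therefore an allene that also carries an aldehyde. C3 is the middle carbon of the allene. C1 at one end holds a hydrogen and the methoxy-bearing benzene ring, and C9 at the other end holds a hydrogen and the methylene group leading to the aldehyde. The product as drawn has no stereo mark. Reactant and product contain the same atoms, and nothing leaves or enters. At the saddle point the six atoms C1, C3, C9, C4, C5 and O8 form a ring.

Counted from the minimum at the reactant end of the path, the energies are electronic, at B3LYP-D3(BJ)/def2-SVP in the gas phase; how far a bond has come is measured by the share made of its change in Wiberg bond order from end to end of the path. This step's barrier is 22.3 kcal/mol and its reaction energy -29.2 kcal/mol. At the saddle point C4-C9 measures 2.46 Å (bond order 0.22) and O8-C1 measures 1.92 Å (bond order 0.42). There the two forming and breaking bonds have come 38% of their way on the mean; in its class, 120 steps computed alike, the median is 38% and eight of ten lie between 32% and 41%: this step lies inside that span. Cut in two at their median reaction energy, -24.9 kcal/mol, these steps part so: the more downhill half has its saddle points at a median of 37%, the other half at 40%: in this class the bonds have come less far at the saddle points of the more downhill steps; this step is of the more downhill half. Three classes computed alike, in the order of their median reaction energies, each with that median and with the median of how far the bonds have come at its saddle points: an intramolecular Diels-Alder reaction, 166 steps: -36.3 kcal/mol, 35%; this step's class, 120 steps: -24.9 kcal/mol, 38%; a loss of dinitrogen from a 2,5-disubstituted tetrazole to a nitrile imine, 74 steps: +20.4 kcal/mol, 68%. Eight of ten or more of the steps of this step's class keep within 6 points of its median; allow for as much on a next step of the class; less far the more downhill that next step is. On the same geometries the more reliable ωB97M-V/def2-TZVP gives this step a barrier of 29.4 kcal/mol.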